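`C[N-:9][N+:3]#[C:2]C(F)(F)F.CC(C)(CC#N)[CH:7]=[O:4]`

Let us begin with the ring of five atoms in which the bonds change: going round, C2, N3, N9, C7 and O4. We write the whole reaction on the board: `C[N-:9][N+:3]#[C:2]C(F)(F)F.CC(C)(CC#N)[CH:7]=[O:4]>>CC(C)(CC#N)[C@H:7]1[N:9](C)[N:3]=[C:2](C(F)(F)F)[O:4]1`. The step drawn here, read from left to right, is a 1,3-dipolar cycloaddition of a nitrile imine to a carbonyl group.

One molecule on the left holds a chain of three atoms. N9 carries a methyl group and a formal negative charge, N3 carries a formal positive charge, and C2, joined to N3 by a triple bond, carries the trifluoromethyl group. The other molecule is an aldehyde: C7 bears a hydrogen, is double-bonded to O4, and is joined to a carbon with two methyl groups and a methylene that ends in the cyano group. On the right these five atoms stand in one ring, and neither nitrogen carries a formal charge. Two bonds form, C2-O4 and N9-C7. O4-C7 drops to a single bond. C2-N3 is drawn triple on the left and double on the right. C7 now bears O4, N9, its hydrogen and the carbon with the two methyl groups; C2 bears O4, N3 and the trifluoromethyl group. The methyl and cyano groups stay out of the ring.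

Let us fix our terms and then walk along the path. The setting, unless another is named: electronic energy, B3LYP-D3(BJ)/def2-SVP, the gas phase, with a barrier measured from the complex of the two partners. By bond order is meant the Wiberg bond order in the IAO basis.

We watch two pairs of atoms, O4 with C2 and N9 with C7. 2% into the stretch of the path in which the bonds change, the electronic energy at B3LYP-D3(BJ)/def2-SVP in the gas phase stands at 4.4 kcal/mol above the complex of the two partners; C2-O4 is 2.55 Å long (bond order 0.04), N9-C7 is 2.47 Å long (0.09).

Where on the path does the transition state lie? The transition state lies at 46% of the stretch of the path in which the bonds change.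

How high is it? The calculation gives a barrier that comes to 10.5 kcal/mol in electronic energy above the complex of the two partners at B3LYP-D3(BJ)/def2-SVP in the gas phase. Beside that stands a barrier that comes to 12.2 kcal/mol in electronic energy above the complex of the two partners at ωB97M-V/def2-TZVP//B3LYP-D3(BJ)/def2-SVP in the gas phase.

How far have the bond changes come at that saddle point? Judged by how far the bond changes have come at the transition state, 28% on average (under 40% early, over 60% late), the transition state is early; the per cent of the stretch says where it lies on the way, which is another measure. The path runs in one stage.

Past the saddle point we return to C2-O4 and N9-C7. 97% into the stretch of the path in which the bonds change, the electronic energy at B3LYP-D3(BJ)/def2-SVP in the gas phase stands at 27.5 kcal/mol below the complex of the two partners; C2-O4 is 1.41 Å long (bond order 0.96), N9-C7 is 1.58 Å long (0.92). At 97% of that stretch the path is not yet at its end: the energy there lies 15.7 kcal/mol above the minimum at the product end of the path. The step carries a -43.2 kcal/mol reaction energy in electronic energy between the minima at the two ends of the path at B3LYP-D3(BJ)/def2-SVP in the gas phase.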